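`Fc1cccc([C:8]#[N+:7][O-:1])c1.CCO[C:3]#[CH:6]>>CCO[c:3]1[o:1][n:7][c:8](-c2cccc(F)c2)[cH:6]1`

`Fc1cccc([C:8]#[N+:7][O-:1])c1.FC(F)(F)[C:3]#[CH:6]>>Fc1cccc(-[c:8]2[n:7][o:1][c:3](C(F)(F)F)[cH:6]2)c1`

Each of the two reactions drawn here, read from left to right, is a 1,3-dipolar cycloaddition of a nitrile oxide to an alkyne.

The single change between the two structures is the group on C3 of the alkyne: an ethoxy group, bound through its oxygen, in the ethoxy member, and a trifluoromethyl group, bound through its carbon, in the trifluoromethyl member. The other partner is one molecule in both reactions, a nitrile oxide whose chain runs from C8 through N7 to O1, with a formal positive charge on N7 and a formal negative charge on O1; C8 carries a phenyl ring with a fluorine in the meta position. The alkyne in each member is terminal: C6 bears a hydrogen and C3 bears the varied group. In both members two bonds form, C8-C6 and O1-C3, and no bond of the drawing breaks outright. C8-N7 and C6-C3, each drawn triple in the reactants, stand as ring bonds in the product, and N7-O1 stays in the ring. The varied group sits directly on a reacting atom: C3 is one end of the new O1-C3 bond. Each product is a five-membered ring of O1, N7, C8, C6 and C3 in that sequence, closed by the bond from C3 back to O1. The fluorophenyl ring stands on C8, a hydrogen on C6, and the ethoxy or trifluoromethyl group on C3, next to the ring oxygen.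

Every barrier below is computed at B3LYP-D3(BJ)/def2-SVP in the gas phase; one set of geometries, from B3LYP-D3(BJ)/def2-SVP, serves both kinds of energy, and the harmonic frequencies come from there too; the two barriers have the same kind of zero: the separated molecules; two barriers that lie 1.0 kcal/mol or less apart count as too close to call; 298.15 K and 1 atm, ideal gas, are the conditions of the free energies; the free energy, unlike the electronic energy, counts that two separate molecules give up free motion to reach one saddle point.

In electronic energy, the ethoxy member has a barrier of 7.3 kcal/mol and the trifluoromethyl member one of 9.0 kcal/mol: the ethoxy member has the lower barrier, by 1.7 kcal/mol.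

The barriers in free energy are 19.6 kcal/mol for the ethoxy member and 20.9 kcal/mol for the trifluoromethyl member: the two lie 1.3 kcal/mol apart, and the ethoxy member has the lower barrier.

The change from electronic energy to free energy moves the ethoxy member's barrier by +12.3 kcal/mol and the trifluoromethyl member's by +11.9 kcal/mol; with its sign, as the trifluoromethyl member's barrier less the ethoxy member's, the gap reads +1.7 kcal/mol and then +1.3 kcal/mol: a move of 0.4 kcal/mol.

With 182 pairs of 139 reactions of this class counted, the median size of a barrier's move is 12.2 kcal/mol, that of a gap's move 0.6 kcal/mol; 1.2 kcal/mol or less is the move of eight gaps in ten; among the 99 pairs with a called gap in electronic energy the order is the same in free energy for 81, the other way round for 1 and too close to call for 17; this pair is among those counted.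

If a further pair of this class is in question, the estimate of the gap in free energy is the gap in electronic energy, to within 1.2 kcal/mol in eight cases of ten; a barrier by itself moves by 12.2 kcal/mol in the median, at least twice as far as a gap (0.6 kcal/mol); these numbers are on the change of the kind of energy alone, not on how true the harmonic treatment is.

This pair's own move of the gap, 0.4 kcal/mol, lies within the 1.2 kcal/mol that covers eight cases of ten; and the order stands: the lower barrier is the ethoxy member's in electronic energy and in free energy.

How often such an estimate holds was counted on some computed cases of the class; for further cases it may hold less often.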